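In `C=[N:9][C:7](C)(C(N)=O)[O:2][CH3:5]>>C=[N:9][CH3:5].C[C:7](C(N)=O)=[O:2]` the bond C5-N9 has to form, and the bonds C5-O2 and N9-C7 have to break. This step is classed by the bonds that change in it: a carbon-nitrogen bond forms, a carbon-nitrogen bond breaks, a carbon-oxygen bond breaks and a carbon-oxygen single bond becomes a double bond; the other members are steps that start from one molecule, taken from two public data sets and computed anew, that share this pattern. The class takes in which changing bonds share an atom and leaves out all else in a structure; in size the members go up to 10 non-hydrogen atoms. The reactant `C=[N:9][C:7](C)([O:2][CH3:5])C(N)=O` is a single open-chain molecule, with no ring in its drawing, built around the saturated carbon C7. This carbon carries four different groups: a methyl group, a primary amide group joined through its carbonyl carbon, the oxygen O2 and the imine nitrogen N9. O2 links C7 to the methyl carbon C5, which bears three hydrogens. N9 is joined to C7 by a single bond and to a methylene carbon by a double bond. Neither C7 nor N9 bears a hydrogen, and the amide nitrogen bears two. The drawing shows no formal charge on any atom of the three species. The four reacting atoms are C5, O2, C7 and N9, and at the saddle point they form a ring of four atoms. The one molecule comes apart into two. In `C=[N:9][CH3:5]` the new bond C5-N9 gives N9 a methyl group in place of C7. In `C[C:7](=[O:2])C(N)=O` C7-O2 rises to a double bond, which makes C7 a ketone carbon between the methyl group and the amide group, with O2 as its carbonyl oxygen. The geometries come from B3LYP-D3(BJ)/def2-SVP; the barriers, electronic energies in the gas phase, count from the minimum at the reactant end of the path. -3.7 kcal/mol: by so much this step's barrier moves from M06-2X/def2-TZVP, 70.7 kcal/mol, to ωB97M-V/def2-TZVP, 67.0 kcal/mol. Its class, 128 steps computed alike, has a median of -2.5 kcal/mol for that change, with eight of ten from -3.8 kcal/mol to -1.5 kcal/mol: this step lies inside that span. What carries over to a next step computed alike is the barrier at M06-2X/def2-TZVP plus the class's median, with an allowance of 1.3 kcal/mol, as an estimate of the barrier at ωB97M-V/def2-TZVP: the sum lay that near in eight of ten or more of the steps counted. Left as it stands, this step's 70.7 kcal/mol at M06-2X/def2-TZVP lies 3.7 kcal/mol from its barrier at ωB97M-V/def2-TZVP; the sum with the median, 68.2 kcal/mol, is 1.2 kcal/mol off, within the allowance. The 128 steps counted include this step.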